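`CC(=O)[C:2]1=[CH:11][C@@:7]2(C)[CH:6]=[CH:10][C@@H:9]1[C:4](=O)[O:3]2`

A: Start at the two bridgeheads. C7 carries a methyl group and O3, while C9 carries a hydrogen and C4.

B: What sits next to them?

A: C4 is the carbonyl carbon of the lactone bridge between them. C2, bonded to C9, bears the acetyl group and a double bond to C11. The other ring double bond joins C6 and C10. The reaction as drawn is `CC(=O)[C:2]1=[CH:11][C@@:7]2(C)[CH:6]=[CH:10][C@@H:9]1[C:4](=O)[O:3]2>>CC(=O)[c:2]1[cH:9][cH:10][cH:6][c:7](C)[cH:11]1.O=[C:4]=[O:3]`.

B: What kind of step is that?

A: The step drawn here, read from left to right, is a retro-Diels-Alder loss of carbon dioxide from the bicyclic adduct of a 2-pyrone and an alkyne.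

B: Which bonds break?

A: C7-O3 and C9-C4 break. The bridge leaves as carbon dioxide, and the six ring carbons remain as a benzene ring with the methyl group and the acetyl group.

B: What would one forecast for the barrier from the structures alone?

A: The forecaster reasoned that a bicyclic lactone with two ring double bonds was poised to become a benzene ring. It reasoned that the expelled linear molecule was very stable. Both points should keep the barrier down.

B: And the energy of the whole step?

A: The forecaster expected three gains to make the step strongly downhill. These would be the new benzene ring, the opening of the bicyclic framework and the strong double bonds of carbon dioxide.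

B: How are the energies counted?

A: The level is ωB97M-V/def2-TZVP//B3LYP-D3(BJ)/def2-SVP in the gas phase and the energies are given in electronic energy, unless something else is named; a barrier is counted from the reactant at its lowest located minimum.

B: How high is the saddle point?

A: The calculation finds a barrier in electronic energy above the reactant at its lowest located minimum at ωB97M-V/def2-TZVP//B3LYP-D3(BJ)/def2-SVP in the gas phase that comes to 17.8 kcal/mol. The blind forecast of 24.0 kcal/mol for the barrier in electronic energy above the reactant at its lowest located minimum at ωB97M-V/def2-TZVP//B3LYP-D3(BJ)/def2-SVP in the gas phase was 6.2 kcal/mol too high.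

B: And on the same geometries at other levels?

A: The barrier in electronic energy above the reactant at its lowest located minimum in the gas phase, always with the saddle point and the minima on both sides as optimised at B3LYP-D3(BJ)/def2-SVP, comes to 12.7 kcal/mol at B3LYP-D3(BJ)/def2-SVP, 18.0 kcal/mol at M06-2X/6-311+G(d,p), 16.5 kcal/mol at ωB97X-D/def2-TZVP and 17.8 kcal/mol at ωB97M-V/def2-TZVP.

B: How far do two of those sit from the geometry's own level?

A: Going from B3LYP-D3(BJ)/def2-SVP to M06-2X/6-311+G(d,p)//B3LYP-D3(BJ)/def2-SVP, in electronic energy in the gas phase, raises the barrier, counted from the reactant at its lowest located minimum, by 5.3 kcal/mol. Next, going from B3LYP-D3(BJ)/def2-SVP to ωB97X-D/def2-TZVP//B3LYP-D3(BJ)/def2-SVP, in electronic energy in the gas phase, raises the barrier, counted from the reactant at its lowest located minimum, by 3.8 kcal/mol.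

B: What happens with a continuum around the molecule?

A: Going from the gas phase to a conductor-like polarizable continuum model of acetonitrile at B3LYP-D3(BJ)/def2-SVP, in electronic energy, moves the barrier, counted from the reactant at its lowest located minimum, by 0.7 kcal/mol, which counts as about the same, and going from the gas phase to the SMD (solvation model based on density) continuum model of acetonitrile at B3LYP-D3(BJ)/def2-SVP, in electronic energy, moves the barrier, counted from the reactant at its lowest located minimum, by 0.5 kcal/mol, which counts as about the same.

B: And the second solvent?

A: Going from the gas phase to a conductor-like polarizable continuum model of toluene at B3LYP-D3(BJ)/def2-SVP, in electronic energy, moves the barrier, counted from the reactant at its lowest located minimum, by 0.4 kcal/mol, which counts as about the same, and going from the gas phase to the SMD (solvation model based on density) continuum model of toluene at B3LYP-D3(BJ)/def2-SVP, in electronic energy, moves the barrier, counted from the reactant at its lowest located minimum, by 0.3 kcal/mol, which counts as about the same.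

B: Where does the step lead?

A: The step reaches a reaction energy of -46.3 kcal/mol in electronic energy between the minima at the two ends of the path at ωB97M-V/def2-TZVP//B3LYP-D3(BJ)/def2-SVP in the gas phase. The geometry's own level gives a reaction energy of -52.5 kcal/mol in electronic energy between the minima at the two ends of the path at B3LYP-D3(BJ)/def2-SVP in the gas phase. The two sides show a reaction energy of -41.1 kcal/mol in electronic energy between the separate, relaxed molecules of the two sides at ωB97M-V/def2-TZVP//B3LYP-D3(BJ)/def2-SVP in the gas phase. The blind forecast of -46.0 kcal/mol for the reaction energy in electronic energy between the separate, relaxed molecules of the two sides at ωB97M-V/def2-TZVP//B3LYP-D3(BJ)/def2-SVP in the gas phase was 4.9 kcal/mol too low.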